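Note to self, reading the groups off the drawing, `c1csc([C:9]#[CH:3])c1.C[S:8][OH:4]>>C[S@:8]([C:9](c1cccs1)=[CH2:3])=[O:4]`: the alkyne's triple bond runs between C3 and C9, C9 carries a thiophene ring through the ring carbon next to the ring sulfur, and C3 is the terminal carbon with its one hydrogen. The other molecule is methanesulfenic acid: S8 carries a methyl group and a single bond to O4, and O4 holds H4. So the sulfur has one carbon group and the oxygen has the acidic hydrogen. What happens is an addition of the acid across the triple bond. The O4-H4 bond breaks, H4 moves over to the terminal carbon as the C3-H4 bond forms, and S8 attaches to the ring-bearing alkyne carbon as the C9-S8 bond forms. In the product, a vinyl sulfoxide, the triple bond between C3 and C9 has become a double bond, C3 is a methylene end with the former H4 as one of its two hydrogens, C9 newly bears the sulfur, and S8 now has O4 drawn on it by a double bond.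

This reaction's class has a card (a summary in numbers, counted over reactions of one class), which rests on 37 reactions of our own computing; each is, as drawn, a syn addition of a sulfenic acid to an alkyne over five centres, giving the vinyl sulfoxide; without exception they pair ethyne with a sulfenic acid, or a terminal alkyne with methanesulfenic acid or another sulfenic acid; they have 10 to 16 non-hydrogen atoms in all. Among the card's reactions the group on the triple bond and the group on the sulfur of a sulfenic acid change. At ωB97M-V/def2-TZVP//B3LYP-D3(BJ)/def2-SVP in the gas phase, all energies are electronic; a barrier counts from the separated molecules. Half of the card's barriers lie under 13.1 kcal/mol, half over it; the middle eight tenths reach from 11.6 kcal/mol to 16.1 kcal/mol. The card checks itself: one member is left out and estimated by the median of the rest, and so each in turn; the mean miss is 1.6 kcal/mol, and for 73% of the members the estimate comes within two kcal/mol. The other members' median gives this reaction 13.1 kcal/mol. The barrier that the calculation finds for this reaction is 12.1 kcal/mol. The range of eight in ten of the card's barriers has this one inside it. The estimate stands 1.0 kcal/mol too high, which is smaller than the 1.6 kcal/mol that the card errs by on the mean. At the saddle point, eight of ten of the card's reactions show C3-H4 at 1.38 Å to 1.49 Å; estimate 1.44 Å, calculation 1.47 Å; eight of ten of the card's reactions show C9-S8 at 2.36 Å to 2.46 Å; estimate 2.40 Å, calculation 2.39 Å; eight of ten of the card's reactions show O4-H4 at 1.13 Å to 1.21 Å; estimate 1.17 Å, calculation 1.14 Å.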